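Here is the drawn structure: `c1cc(Nc2cc3c(cn2)n[c:3]([C@@H:4]2[CH2:8][CH2:5][C@@H:2]([CH2:9][CH2:1]2)[OH:6])[nH:7]3)ncc1C(F)(F)F`. Start at the trifluoromethyl group on the pyridine ring, cross the bridging amine nitrogen into the fused bicycle, and walk on to C3, whose neighbouring ring nitrogen carries H7. Step from C3 to C4 and you stand on the saturated ring C2-C9-C1-C4-C8-C5, with the hydroxyl oxygen O6 bonded to C2 across the ring from you. What does that ring do? The step is a cyclohexane ring leaving its chair. How do the groups stand at the outset? O6 on C2 is axial and C3 on C4 is equatorial in the starting chair. Where do the energies come from? OrbMol v2 (a neural network potential) gave energies and coordinates.

The forecaster took the bare parent ring as the scale: leaving a chair meant climbing over a half-chair-like crest with several eclipsed ring bonds and settling into a flexible twist-boat. The substituents, the forecaster reasoned, changed this only modestly. The axial hydroxyl O6 carried mild gauche contacts with ring hydrogens, and flattening at C2 was thought to release a little of that strain at both the crest and the end. The large bicycle on C4 was judged able to stay pseudo-equatorial through much of the motion, with little net help or harm at the crest. What mattered most, in the forecaster's view, was that the groups lay cis across the ring, which in a boat-like form let the hydroxyl hydrogen reach the unprotonated ring nitrogen beside C3. That hydrogen bond across the ring was expected to arise late, helping the end form far more than the barrier. The forecast therefore ended on a nearly normal barrier and a noticeably lowered end state.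

Where does the ring go? The two minima are a chair and a boat-like form. Values are gas-phase electronic energy, measured from the first minimum. The path crosses a saddle point 7.4 kcal/mol above the start. One starting conformer lies behind the barrier. On the barrier the forecaster offered 10.0 kcal/mol, which is 2.6 kcal/mol too high. Counted from the start, the final form is 2.6 kcal/mol higher. The end form faces a return barrier of 4.8 kcal/mol. The forecast of 3.8 kcal/mol for end minus start was 1.2 kcal/mol too high. What does the ring's shape do along the way? The ring's puckering amplitude goes from 0.57 Å in the chair to 0.55 Å at the top and to 0.72 Å in the boat-like form. Which contact appears across the ring? In the chair the contact H7···O6 is 4.2 Å, at the top 2.0 Å, in the boat-like form 1.9 Å. The guess that the hydroxyl would donate the hydrogen bond did not hold, as here it accepts one from the ring N-H. The contact across the ring also forms earlier than forecast. The potential was fitted to ωB97M-V/def2-TZVPD. What lies beyond the end form? The other chair lies beyond this step and was not calculated. Which chair sits lower? Whether this chair is the lower of the two was not computed.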